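The starting molecule, `c1cc([C:5]([CH2:4][O:6][CH:2]=[CH2:8])=[CH2:3])ccn1`, is an allyl vinyl ether. Its oxygen O6 links the vinyl carbon C2 to the methylene carbon C4. C2 carries a double bond to the methylene end C8. C4 is joined to C5, and C5 carries a double bond to the methylene end C3. The only group on the reacting chain is the pyridyl ring, attached through its ring carbon opposite the nitrogen to C5, the middle carbon of the allyl part. C8, C3 and C4 bear only hydrogen atoms, and C2 bears one hydrogen atom.

Read along the chain, the six atoms C8, C2, O6, C4, C5 and C3 stand in a row whose two ends can meet. The rearrangement is written as `c1cc([C:5]([CH2:4][O:6][CH:2]=[CH2:8])=[CH2:3])ccn1>>c1cc([C:5](=[CH2:4])[CH2:3][CH2:8][CH:2]=[O:6])ccn1`. C8-C3 forms. O6-C4 breaks. C2-O6 rises to a double bond, giving the aldehyde group of the product, and C4-C5 rises to a double bond. C8-C2 drops to a single bond, and C5-C3 drops to a single bond. The product `[CH2:4]=[C:5]([CH2:3][CH2:8][CH:2]=[O:6])c1ccncc1` keeps the pyridyl ring on an alkene carbon, again C5.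

The fork lies in the shape of the transition state alone. In both paths the reacting atoms form a ring of six atoms, and the same six bonds change; one path goes by the name boat, the other by the name chair.

From the structures, the forecaster reasoned that a chair would keep the two partial pi systems staggered and would avoid the eclipsing and the repulsion between the termini that a boat would impose. The forecaster argued that a group on the middle carbon of the allyl part should project outward in both shapes. It reasoned that the pyridyl ring should stabilise the character developing at C5 alike in both shapes, so that it should discriminate little between them. The unsubstituted ends were expected to add nothing at the forming and breaking bonds. The forecaster expected that the chair path would lie clearly below the boat path. The gap was expected to be the usual one for an acyclic allyl vinyl ether with few substituents.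

For the energies, barriers are counted from the reactant at its lowest located minimum; unless something else is named they are given in electronic energy, in the gas phase, at ωB97M-V/def2-TZVP//B3LYP-D3(BJ)/def2-SVP. On the order of the two barriers: the blind forecast that the chair path would have the lower barrier holds: the barrier in electronic energy above the reactant at its lowest located minimum at ωB97M-V/def2-TZVP//B3LYP-D3(BJ)/def2-SVP in the gas phase on the chair path, 30.5 kcal/mol, is lower than that on the boat path, 34.6 kcal/mol. The blind forecast of 5.0 kcal/mol for the gap by which the chair path would lie below the other, both barriers taken in electronic energy above the reactant at its lowest located minimum at ωB97M-V/def2-TZVP//B3LYP-D3(BJ)/def2-SVP in the gas phase, came out 0.9 kcal/mol too large, which counts as a hit.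

Next come the two saddle points themselves. The optimised boat structure has C8-C3 at 2.36 Å and O6-C4 at 1.93 Å at the boat transition state. The optimised chair structure has C8-C3 at 2.31 Å and O6-C4 at 1.89 Å at the chair transition state. For what is said below of progress and charge, the bond orders are of Wiberg's kind, in the IAO basis and the charges are IAO charges, at B3LYP-D3(BJ)/def2-SVP. On the location along the path, the transition state is central in both paths. Within the boat, O6-C4 is further along than C8-C3 at the boat transition state.

Set side by side bond by bond, C8-C3 at the boat transition state, 2.36 Å, is longer than that bond at the chair transition state, 2.31 Å. For the bond to oxygen, O6-C4 at the boat transition state, 1.93 Å, is longer than that bond at the chair transition state, 1.89 Å. The charges come next: the two paths are about the same in the charge on O6, the charge on C4 and the charge on C3, all at the transition state. The methylene end of the vinyl part carries a charge of -0.33 e on C8 at the boat transition state, against a charge of -0.31 e on C8 at the chair transition state.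

Both paths end in the same aldehyde, and the reaction energy in electronic energy between the separate, relaxed molecules of the two sides at ωB97M-V/def2-TZVP//B3LYP-D3(BJ)/def2-SVP in the gas phase on the boat path, -18.6 kcal/mol, and that on the chair path, -18.5 kcal/mol, are about the same. At the level of the geometries, the barrier in electronic energy above the reactant at its lowest located minimum at B3LYP-D3(BJ)/def2-SVP in the gas phase on the boat path, 29.3 kcal/mol, is higher than that on the chair path, 26.0 kcal/mol.

From the common zero, the barrier in electronic energy above the reactant at its lowest located minimum at ωB97M-V/def2-TZVP//B3LYP-D3(BJ)/def2-SVP in the gas phase of the chair path lies 4.1 kcal/mol below that of the boat path. In the calculation, the chair path is favoured over the boat path, of the paths computed.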